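The drawn reaction `CC(C)[C:5]#[N+:6][O-:3].C/[CH:2]=[CH:7]/CO>>CC(C)[C:5]1=[N:6][O:3][C@H:2](C)[C@H:7]1CO` places an isopropyl group on C5, the carbon of a nitrile oxide with the chain C5, N6, O3, and it places a methyl group on C2 and a hydroxymethyl group on C7, the two carbons of the E double bond of an allylic alcohol. The step drawn here, read from left to right, is a 1,3-dipolar cycloaddition of a nitrile oxide to an alkene. In the nitrile oxide, C5 is triply bonded to N6, which carries a formal positive charge, and O3, singly bonded to N6, carries a formal negative charge. C2 and C7 each hold one hydrogen. Two bonds form: C5-C7 joins the carbon end of the nitrile oxide to the alkene carbon bearing the hydroxymethyl group, and O3-C2 joins its oxygen end to the alkene carbon bearing the methyl group. C7-C2 drops to a single bond. C5-N6, drawn triple in the nitrile oxide, is drawn double in the product. Neither formal charge remains in that product, an isoxazoline, a five-membered ring of C5, N6, O3, C2 and C7, in which C2 and C7 are drawn as stereocentres. A barrier is counted from the separated molecules; one level serves throughout, B3LYP-D3(BJ)/def2-SVP, and the energies are electronic; a solvent model enters by single points alone, on the geometries optimised in the gas phase. In the gas phase this step's barrier is 8.1 kcal/mol; in a conductor-like polarizable continuum model of toluene it is 9.8 kcal/mol, a shift of +1.7 kcal/mol with the change of medium. With 1,540 steps of this class counted, the shifts centre on a median of +0.9 kcal/mol, with eight of ten inside +0.5 kcal/mol to +1.5 kcal/mol; this step, itself counted, lies above that span. For a further step that belongs to this class, the class's rule gives that step's barrier in the conductor-like model of toluene as the one in the gas phase plus 0.9 kcal/mol, plus or minus 0.6 kcal/mol, the span's greatest distance from the median; the margin is on the shift alone, not on how true the continuum model is; at 0.6 kcal/mol the margin is over half of the median's 0.9 kcal/mol: the rule says which way the barrier shifts rather than how far. Taking this step as the case, 8.1 kcal/mol plus 0.9 kcal/mol is 9.0 kcal/mol; computed in the conductor-like model of toluene, the barrier is 9.8 kcal/mol, a distance of 0.8 kcal/mol, outside the margin; the barrier in the gas phase, left as it is, lies 1.7 kcal/mol from the value computed in the conductor-like model of toluene.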